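`CC[C:9]1=[C:7](C(F)(F)F)[C@H:6]2CC[C@@H:4]1[C:5]2=[O:2]`

In the reactant, C5 carries the carbonyl oxygen O2 and bridges C4 and C6. C7, next to C6, bears the trifluoromethyl group, and C9, next to C4, bears the ethyl group. C7 and C9 share the ring double bond. The step is `CC[C:9]1=[C:7](C(F)(F)F)[C@H:6]2CC[C@@H:4]1[C:5]2=[O:2]>>CC[C:9]1=[CH:4]CC[CH:6]=[C:7]1C(F)(F)F.[C-:5]#[O+:2]`. As drawn, from left to right, this step is a cheletropic loss of carbon monoxide from a cyclic ketone to a diene. The bonds C6-C5 and C4-C5 break and carbon monoxide leaves, C5-O2 rises to a triple bond, C6-C7 and C9-C4 each rise to a double bond, and C7-C9 drops to a single bond.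

The forecaster reasoned that the one-carbon bridge would force sharp angles at the bridgeheads and that breaking it should free much energy. The forecaster argued that the alkene across the ring would be placed to take up the electrons of the breaking bonds in a symmetry-allowed way, so the step should be easy. The forecaster expected the trifluoromethyl group on C7 to raise the barrier by a little. The forecaster judged the conjugated diene and carbon monoxide to be quite stable products, and it expected a clearly downhill reaction.

What follows is electronic energy at ωB97M-V/def2-TZVP on geometries from B3LYP-D3(BJ)/def2-SVP in the gas phase wherever nothing else is named, with each barrier counted from the reactant at its lowest located minimum. The calculation gives the step a 38.3 kcal/mol barrier in electronic energy above the reactant at its lowest located minimum at ωB97M-V/def2-TZVP//B3LYP-D3(BJ)/def2-SVP in the gas phase. On the height of this saddle point, the blind forecast of 20.0 kcal/mol for the barrier in electronic energy above the reactant at its lowest located minimum at ωB97M-V/def2-TZVP//B3LYP-D3(BJ)/def2-SVP in the gas phase lies 18.3 kcal/mol under the calculated value.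

Zero-point energy is the vibrational energy that a molecule keeps even at absolute zero. With this term included, the climb comes out as a 35.9 kcal/mol barrier in electronic energy with zero-point energy above the reactant at its lowest located minimum at ωB97M-V/def2-TZVP//B3LYP-D3(BJ)/def2-SVP in the gas phase. Enthalpy brings a 36.2 kcal/mol barrier in enthalpy above the reactant at its lowest located minimum at ωB97M-V/def2-TZVP//B3LYP-D3(BJ)/def2-SVP in the gas phase. The harmonic treatment yields a 36.1 kcal/mol barrier in free energy (harmonic, 1 atm) above the reactant at its lowest located minimum at ωB97M-V/def2-TZVP//B3LYP-D3(BJ)/def2-SVP in the gas phase. The treatment of the low modes yields a 35.7 kcal/mol barrier in free energy (low modes after Grimme, 1 atm) above the reactant at its lowest located minimum at ωB97M-V/def2-TZVP//B3LYP-D3(BJ)/def2-SVP in the gas phase. The standard state comes next: the harmonic treatment stands at a 36.1 kcal/mol barrier in free energy (harmonic, 1 M) above the reactant at its lowest located minimum at ωB97M-V/def2-TZVP//B3LYP-D3(BJ)/def2-SVP in the gas phase, and the low-mode treatment at a 35.7 kcal/mol barrier in free energy (low modes after Grimme, 1 M) above the reactant at its lowest located minimum at ωB97M-V/def2-TZVP//B3LYP-D3(BJ)/def2-SVP in the gas phase.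

The path's own starting point is a second zero, and it gives a 38.3 kcal/mol barrier in electronic energy above the minimum at the reactant end of the path at ωB97M-V/def2-TZVP//B3LYP-D3(BJ)/def2-SVP in the gas phase.

Now to where the step leads. The step has a reaction energy of 6.1 kcal/mol in electronic energy between the minima at the two ends of the path at ωB97M-V/def2-TZVP//B3LYP-D3(BJ)/def2-SVP in the gas phase. The path shows a reaction energy of 7.8 kcal/mol in electronic energy between the minima at the two ends of the path at B3LYP-D3(BJ)/def2-SVP in the gas phase. The products show a reaction energy of 8.4 kcal/mol in electronic energy between the separate, relaxed molecules of the two sides at ωB97M-V/def2-TZVP//B3LYP-D3(BJ)/def2-SVP in the gas phase. The blind forecast of -24.0 kcal/mol for the reaction energy in electronic energy between the separate, relaxed molecules of the two sides at ωB97M-V/def2-TZVP//B3LYP-D3(BJ)/def2-SVP in the gas phase lies 32.4 kcal/mol under the calculated value.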